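`CC[N-:1]/[N+:9](C)=[N:3]/C.FC(F)[C:6]#[CH:7]>>CC[N:1]1[N:9](C)[N:3](C)[CH:7]=[C:6]1C(F)F`

`CC[N-:1]/[N+:9](C)=[N:3]/C.CO[C:6]#[CH:7]>>CC[N:1]1[N:9](C)[N:3](C)[CH:7]=[C:6]1OC`

The two reactions drawn here belong to one class: read from left to right, each is a 1,3-dipolar cycloaddition of an azimine to an alkyne.

The single change between the two structures is the group on C6 of the alkyne: the difluoromethyl member carries a difluoromethyl group there, joined through its carbon, and the methoxy member carries a methoxy group, joined through its oxygen. The azimine is the same molecule in both reactions, an open chain of three nitrogens. N1 carries an ethyl group and the negative charge, the central N9 carries a methyl group and the positive charge, and N3 carries a methyl group and is double-bonded to N9. The alkyne has its triple bond between C6 and C7, and C7 bears a hydrogen. In both members two bonds form: N3-C7 at one end of the nitrogen chain and N1-C6 at the other. No bond breaks as drawn. N3-N9 drops to a single bond, and C7-C6 goes from triple to double. The changed group sits directly on a reacting atom, C6, which gains the bond to N1. Each product is a ring of five atoms, N1, N9, N3, C7 and C6, with its double bond between C7 and C6.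

Both media use one set of geometries, optimised in the gas phase; the numbers compared are electronic energies at B3LYP-D3(BJ)/def2-SVP; gaps of 1.0 kcal/mol or less are left uncalled; either member's barrier starts from the separated molecules.

The difluoromethyl member comes to a barrier of 9.3 kcal/mol in the gas phase, the methoxy member to one of 13.5 kcal/mol: the two lie 4.2 kcal/mol apart, and the difluoromethyl member has the lower barrier.

The barriers in a conductor-like polarizable continuum model of acetonitrile are 12.1 kcal/mol for the difluoromethyl member and 17.4 kcal/mol for the methoxy member, a gap of 5.3 kcal/mol with the difluoromethyl member as the lower.

From the gas phase to the conductor-like model of acetonitrile the difluoromethyl member's barrier moves by +2.8 kcal/mol and the methoxy member's by +3.9 kcal/mol; taken as the methoxy member's barrier less the difluoromethyl member's, the gap is +4.2 kcal/mol in the gas phase and +5.3 kcal/mol in the conductor-like model of acetonitrile, a move of 1.1 kcal/mol.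

Among 354 counted pairs that 297 reactions of the class form, a gap moves by 1.1 kcal/mol in the median where a barrier moves by 3.7 kcal/mol (sizes alone), and by 2.1 kcal/mol or less in eight pairs of ten; the order that is called in the gas phase, in 213 pairs, stands in the conductor-like model of acetonitrile in 173, is turned round in 2 and is too close to call in 38; the class's count takes in this pair too.

As for a further pair of this class, the estimate of the gap in the conductor-like model of acetonitrile is the gap in the gas phase, to within 2.1 kcal/mol in eight cases of ten; the barriers themselves move at least twice as far: 3.7 kcal/mol in the median against 1.1 kcal/mol; how true the continuum model is lies outside these numbers.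

Worked on this pair: a move of 1.1 kcal/mol, within the allowance of 2.1 kcal/mol; the pair's order holds: the difluoromethyl member has the lower barrier in the gas phase and in the conductor-like model of acetonitrile.

How often such an estimate holds was counted on some computed cases of the class; for further cases it may hold less often.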